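`C[C:7](c1ccccc1)=[N+:4]=[N-:1].N#C[C:8]#[CH:6]`

What does replacing the phenyl group on C7 of `C[C:7](=[N+:4]=[N-:1])c1ccccc1` by a cyano group, as in `CC(C#N)=[N+]=[N-]`, do to the step with `[CH:6]#[C:8]C#N`?

Two bonds have to form, C7-C6 and N1-C8. C7-N4 drops to a single bond, the triple bond C6-C8 drops to a double bond, and N4-N1 is drawn double on both sides of the reaction. The five atoms C7, N4, N1, C8 and C6 end up in one ring: `C[C@]1(c2ccccc2)C=C(C#N)N=N1` for the phenyl member, `C[C@]1(C#N)C=C(C#N)N=N1` for the cyano member.

The group that is varied sits directly on C7, an atom that gains a bond. C7 carries a methyl group in both members, and the partner is the same alkyne, with its own cyano group on C8. Three questions are open. How high is the barrier in each member? How do the two new bonds stand at each transition state? What charge sits on C7 and on N1 there?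

The barrier is the place to start. What follows is electronic energy at ωB97M-V/def2-TZVP on geometries from B3LYP-D3(BJ)/def2-SVP in the gas phase wherever nothing else is named, with each barrier counted from the separated molecules. In the calculation, from the phenyl member to the cyano member the barrier in electronic energy above the separated molecules at ωB97M-V/def2-TZVP//B3LYP-D3(BJ)/def2-SVP in the gas phase goes up by 4.7 kcal/mol, from 9.6 kcal/mol to 14.3 kcal/mol. In the same calculation, the barrier in electronic energy above the separated molecules at B3LYP-D3(BJ)/def2-SVP in the gas phase for the phenyl member, 6.9 kcal/mol, is lower than that for the cyano member, 11.4 kcal/mol.

Now to each transition state. By bond order is meant the Wiberg bond order in the IAO basis, by charge the IAO charge, at B3LYP-D3(BJ)/def2-SVP. The transition state is early in both members. The change was made at C7, and the bond to look at next is C7-C6. The phenyl member has lengths of 2.14 Å for C7-C6 and 2.45 Å for N1-C8 at the transition state of the phenyl member, and the cyano member has lengths of 2.15 Å for C7-C6 and 2.41 Å for N1-C8 at the transition state of the cyano member. The two members are about the same in the C7-C6 distance, the charge on C6 and the charge on C8, all at the transition state.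

N1 is the end of the diazo unit, two bonds away from C7. How does N1-C8 compare between the members? N1-C8 at the transition state of the phenyl member, 2.45 Å, is longer than that bond at the transition state of the cyano member, 2.41 Å. Which of the two new bonds has come further in the phenyl structure? At the transition state of the phenyl member, N1-C8 is less advanced than C7-C6.

Charges come next, and the changed atom C7 is the place to begin. There, the charge on C7 at the transition state of the phenyl member, 0.04 e, is more positive than that at the transition state of the cyano member, 0.01 e. At the other end of the diazo unit, the charge on N1 at the transition state of the phenyl member, -0.06 e, is more negative than that at the transition state of the cyano member, -0.01 e.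

For the finished ring, the calculation has it that the reaction energy in electronic energy between the separate, relaxed molecules of the two sides at ωB97M-V/def2-TZVP//B3LYP-D3(BJ)/def2-SVP in the gas phase for the cyano member, -49.9 kcal/mol, is higher than that for the phenyl member, -53.6 kcal/mol.

Does a charge at the transition state go with the barrier in this pair?

In this pair the lower barrier in electronic energy above the separated molecules at ωB97M-V/def2-TZVP//B3LYP-D3(BJ)/def2-SVP in the gas phase goes with the more negative charge on N1 at the transition state.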